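What is the barrier of the step `O=[S@@:1]1[CH2:7][CH:2]=[CH:3][C@H:4](Cc2ccccc2)[O:6]1>>O=[S:1]=[O:6].c1ccc(C/[CH:4]=[CH:3]/[CH:2]=[CH2:7])cc1`, and from which zero, at which level and in which medium is that number counted?

The benzyl group sits on C4, which also carries the ring oxygen O6 and is joined to the doubly bonded carbon C3. C7 is a methylene carbon between S1 and the doubly bonded carbon C2. S1 carries the exocyclic oxygen and is bonded to O6, so the ring as drawn has six atoms: S1, O6, C4, C3, C2 and C7.

The step drawn here, read from left to right, is a retro-hetero-Diels-Alder loss of sulfur dioxide from a sultine to a diene.

C7-S1 and C4-O6 break. C2-C3 drops to a single bond. C7-C2 rises to a double bond, C3-C4 rises to a double bond, and O6-S1 rises to a double bond. At the transition state the reacting atoms form a ring of six atoms, and the path is endo.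

The forecaster reasoned that both breaking bonds were weak. It expected C4-O6 to be loosened further, since C4 is allylic and carries the benzyl group. The forecaster reasoned that sulfur dioxide would be a very stable molecule to lose and that the diene would gain conjugation. It judged that breaking both bonds in concert should cost less than a stepwise homolytic path. For the reaction energy, the forecaster reasoned that two sigma bonds would be traded for one carbon-carbon pi bond and one sulfur-oxygen pi bond. It thought the new sulfur-oxygen pi bond would fail to repay the sigma bonds lost, so the step should be uphill in electronic energy.

For every number here, barriers are counted from the reactant at its lowest located minimum; unless something else is named they are given in electronic energy, in the gas phase, at ωB97M-V/def2-TZVP//B3LYP-D3(BJ)/def2-SVP. For this step the calculation finds a barrier of 22.0 kcal/mol in electronic energy above the reactant at its lowest located minimum at ωB97M-V/def2-TZVP//B3LYP-D3(BJ)/def2-SVP in the gas phase. Concerning the height of the climb, the blind forecast of 25.0 kcal/mol for the barrier in electronic energy above the reactant at its lowest located minimum at ωB97M-V/def2-TZVP//B3LYP-D3(BJ)/def2-SVP in the gas phase was 3.0 kcal/mol too high.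

The minimum at the reactant end of the path is a second starting point, and from it the count yields a barrier of 18.9 kcal/mol in electronic energy above the minimum at the reactant end of the path at ωB97M-V/def2-TZVP//B3LYP-D3(BJ)/def2-SVP in the gas phase.

Now the level of theory. The barrier in electronic energy above the reactant at its lowest located minimum in the gas phase, always with the saddle point and the minima on both sides as optimised at B3LYP-D3(BJ)/def2-SVP, comes to 17.9 kcal/mol at B3LYP-D3(BJ)/def2-SVP, 24.3 kcal/mol at M06-2X/6-311+G(d,p), 22.1 kcal/mol at ωB97X-D/6-311+G(d,p), 25.3 kcal/mol at ωB97X-D/def2-SVP and 22.0 kcal/mol at ωB97M-V/def2-TZVP.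

Each of the other levels can be set against the one that made the geometries. Set against B3LYP-D3(BJ)/def2-SVP, M06-2X/6-311+G(d,p)//B3LYP-D3(BJ)/def2-SVP raises the barrier, counted from the reactant at its lowest located minimum, by 6.4 kcal/mol, both in electronic energy in the gas phase. In the same way, set against B3LYP-D3(BJ)/def2-SVP, ωB97X-D/6-311+G(d,p)//B3LYP-D3(BJ)/def2-SVP raises the barrier, counted from the reactant at its lowest located minimum, by 4.2 kcal/mol, both in electronic energy in the gas phase. Likewise, set against B3LYP-D3(BJ)/def2-SVP, ωB97X-D/def2-SVP//B3LYP-D3(BJ)/def2-SVP raises the barrier, counted from the reactant at its lowest located minimum, by 7.4 kcal/mol, both in electronic energy in the gas phase.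

The medium comes last: going from the gas phase to a conductor-like polarizable continuum model of acetonitrile at B3LYP-D3(BJ)/def2-SVP, in electronic energy, moves the barrier, counted from the reactant at its lowest located minimum, by 0.1 kcal/mol, which counts as about the same, while going from the gas phase to the SMD (solvation model based on density) continuum model of acetonitrile at B3LYP-D3(BJ)/def2-SVP, in electronic energy, moves the barrier, counted from the reactant at its lowest located minimum, by 0.3 kcal/mol, which counts as about the same. Then, going from the gas phase to a conductor-like polarizable continuum model of toluene at B3LYP-D3(BJ)/def2-SVP, in electronic energy, moves the barrier, counted from the reactant at its lowest located minimum, by 0.1 kcal/mol, which counts as about the same, and going from the gas phase to the SMD (solvation model based on density) continuum model of toluene at B3LYP-D3(BJ)/def2-SVP, in electronic energy, moves the barrier, counted from the reactant at its lowest located minimum, by 0.1 kcal/mol, which counts as about the same.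

The path ends with a 3.9 kcal/mol reaction energy in electronic energy between the minima at the two ends of the path at ωB97M-V/def2-TZVP//B3LYP-D3(BJ)/def2-SVP in the gas phase. It also shows a 5.5 kcal/mol reaction energy in electronic energy between the minima at the two ends of the path at B3LYP-D3(BJ)/def2-SVP in the gas phase. The separated molecules have a 9.9 kcal/mol reaction energy in electronic energy between the separate, relaxed molecules of the two sides at ωB97M-V/def2-TZVP//B3LYP-D3(BJ)/def2-SVP in the gas phase. The blind forecast of 4.0 kcal/mol for the reaction energy in electronic energy between the separate, relaxed molecules of the two sides at ωB97M-V/def2-TZVP//B3LYP-D3(BJ)/def2-SVP in the gas phase was 5.9 kcal/mol too low.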